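`CCC[C:8]1=[CH:5][C@H:6](C)[N:2]=[N:4][CH2:3]1`

Before any number, I look at what sits around the ring. C8 carries a propyl chain, C6 carries a methyl group and one hydrogen, C5 carries one hydrogen, and C3 is a plain methylene. The starting material is a six-membered ring with two double bonds. C8 and C5 share the carbon-carbon double bond, and N2 and N4 share the nitrogen-nitrogen double bond. N2 is attached to C6 and N4 is attached to C3, each by a single bond. C6 is a stereocentre as drawn.

The step as drawn is `CCC[C:8]1=[CH:5][C@H:6](C)[N:2]=[N:4][CH2:3]1>>CCC[C:8](/[CH:5]=[CH:6]/C)=[CH2:3].[N:2]#[N:4]`. The step drawn here, read from left to right, is a retro-Diels-Alder loss of dinitrogen from a 3,6-dihydropyridazine to a diene.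

Reading the drawing, two bonds break, C6-N2 and C3-N4. C6-C5 and C8-C3 each rise to a double bond, while C5-C8 drops to a single bond. N2 and N4 leave as `N#N`, and the four remaining ring carbons, with the propyl chain and the methyl group on them, make up the diene `C=C(/C=C/C)CCC`.

From these structures alone, what would one look for? The forecaster reasoned that the stability of dinitrogen would make the step strongly exothermic. It expected a barrier lower than that for comparable carbon-based fragmentations. The forecaster judged the two breaking bonds to be unequal. Partial radical or cationic character at C6 should be better supported by the methyl group and the adjacent C5-C8 double bond than any such character at the unsubstituted C3. C6-N2 was then expected to change before C3-N4. The forecaster expected one concerted stage with no intermediate, since the nitrogen pair would leave as one unit. The forecaster concluded that so exothermic a step should have an early transition state.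

Now I walk the path. For what follows, unless something else is named, an energy here is an electronic energy at B3LYP-D3(BJ)/def2-SVP in the gas phase, and a barrier is counted from the minimum at the reactant end of the path. In the same way, by bond order is meant the Wiberg bond order in the IAO basis, by charge the IAO charge. At each stop I watch the two carbon-nitrogen bonds, their lengths and their bond orders.

Where along the stretch does the top of the climb come? The transition state lies at 27% of the stretch of the path in which the bonds change. There the two carbon-nitrogen bonds are the thing to inspect: at 27% of the stretch of the path in which the bonds change the electronic energy at B3LYP-D3(BJ)/def2-SVP in the gas phase is 9.2 kcal/mol above the minimum at the reactant end of the path, with C6-N2 at 1.85 Å (bond order 0.56), C3-N4 at 1.81 Å (0.61). C6-N2 and C3-N4 are about equally far along at the transition state.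

How hard is the climb for this molecule? The calculation gives a 9.2 kcal/mol barrier in electronic energy above the minimum at the reactant end of the path at B3LYP-D3(BJ)/def2-SVP in the gas phase. Beside it stands a 12.8 kcal/mol barrier in electronic energy above the minimum at the reactant end of the path at ωB97M-V/def2-TZVP//B3LYP-D3(BJ)/def2-SVP in the gas phase. The blind forecast of 28.0 kcal/mol for the barrier in electronic energy above the minimum at the reactant end of the path at B3LYP-D3(BJ)/def2-SVP in the gas phase came out 18.8 kcal/mol too high.

On where the top falls, the blind forecast that the transition state would be early holds: judged by how far the bond changes have come, the transition state is early.

The timing of the two breaks is next: the forecast that C6-N2 would change before C3-N4 along the path does not hold: along the path C6-N2 and C3-N4 change together. C6-N2 is half changed at 34% of the stretch of the path in which the bonds change, and C3-N4 is half changed at 36% of that stretch. The blind forecast that the path would run in one stage holds: along the path the bonds change in one stage.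

What do the two carbon-nitrogen bonds look like near the close of the stretch? At 97% of the stretch of the path in which the bonds change the electronic energy at B3LYP-D3(BJ)/def2-SVP in the gas phase is 21.4 kcal/mol below the minimum at the reactant end of the path, with C6-N2 at 2.47 Å (bond order 0.06), C3-N4 at 2.53 Å (0.06). The point at 97% of that stretch is not the path's end: its energy stands 10.1 kcal/mol above the minimum at the product end of the path. The step has a reaction energy of -31.5 kcal/mol in electronic energy between the minima at the two ends of the path at B3LYP-D3(BJ)/def2-SVP in the gas phase.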